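The forecaster could see the two drawn reactants, `C=[CH:4][N:5](C)C` and `OC[CH2:3][NH2:1]`, the three products `[H]/[N:1]=[CH:3]/CO`, `C=[CH2:4]` and `C[NH:5]C`, and the list of bonds that change. It could see no computed length, bond order, charge or energy. As drawn, H3 sits on C3 and H1 on N1 of the amino alcohol. In the products the former H3 is bonded to C4 of the alkene and H1 to N5 of the secondary amine. Between the two sides C3-H3 breaks, N1-H1 breaks and N5-C4 breaks. H3-C4 forms and H1-N5 forms. C3-N1 rises to a double bond. The reacting atoms N1, C3, H3, C4, N5 and H1 make up a ring of six atoms at the saddle point.

The forecaster reasoned that replacing the amino group at a vinylic carbon by an incoming hydride would be geometrically awkward. It thought that donation from the nitrogen lone pair would leave C4 rich in electrons (probably a mistake, since in an enamine that donation enriches the far carbon of the double bond) and a poor acceptor for a hydride. The hydroxymethyl group on C3 was expected to do little for positive charge developing there. The forecaster judged that double hydrogen transfers coupled to the cleavage of a single bond should have high barriers, and it expected attraction between the two partners to take something off that value. For the geometry, the forecaster argued that a proton on N5 would turn the amino group into a good leaving group, so it expected H1-N5 to be close to its final length. With N5 pictured as ammonium-like, N5-C4 should be strongly stretched from its length in the enamine. From these two guesses the forecaster concluded that the transition state would be late.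

The saddle point and the energies are the RGD1 data set's: electronic energies at B3LYP-D3/TZVP in the gas phase, each side as the set optimised it, each molecule on its own. The set assigned the saddle point to this reaction with a trained classifier and reports no path followed from it at a DFT level. Bond orders (Wiberg, IAO basis) and IAO charges are ours, at B3LYP-D3(BJ)/def2-SVP on the set's geometries.

The optimised saddle point has H1-N5 measuring 1.09 Å at the transition state, beside N1-H1 measuring 1.64 Å. On the new bond from nitrogen to hydrogen, the forecast of 1.10 Å for H1-N5 came out 0.01 Å too long, which counts as a hit. The other hydrogen is found with C3-H3 measuring 1.58 Å and H3-C4 measuring 1.26 Å. The bond from the vinylic carbon to the amino nitrogen appears as N5-C4 measuring 1.54 Å. For this distance, the forecast of 1.95 Å for N5-C4 came out 0.41 Å too long. The bond orders tell how far each change has come: H1-N5 has made 74% of its change in bond order, and N1-H1 has made 77% of its change in bond order. For the hydrogen between the two carbons, C3-H3 has made 69% of its change in bond order, and H3-C4 has made 63% of its change in bond order. At the bond that has to be cleaved, N5-C4 has made 25% of its change in bond order. Across the whole ring, the several forming and breaking bonds have made 62% of their change in bond order on average. As to the position of the saddle point, the blind forecast that the transition state would be late holds: this is a late transition state. The energies come next. Between the two sides the calculation finds a reaction energy that comes to 21.0 kcal/mol. The way back has a reverse barrier of 50.2 kcal/mol above the separate products. The forward direction shows a barrier of 71.2 kcal/mol above the separate reactants. The blind forecast of 72.0 kcal/mol for the barrier came out 0.8 kcal/mol too high, which counts as a hit.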